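`O=[C:7]=[C:5](F)F.C[C:3]#[C:9]C1OCCO1`

Take one position, the group on C9, and look at what is tried there: 1,3-dioxolan-2-yl, trifluoromethyl, bromo, difluoromethyl, ethyl, cyclopentyl, isopropyl and cyano. That makes eight members of one reaction, and you can tell them apart by that group alone. Here is one of them as drawn, with labels on the reacting atoms: `O=[C:7]=[C:5](F)F.C[C:3]#[C:9]C1OCCO1>>C[C:3]1=[C:9](C2OCCO2)[C:5](F)(F)[C:7]1=O`. Read it from left to right. On one side you have `O=[C:7]=[C:5](F)F`, the same molecule in every member, with C7 carrying the oxygen and C5 carrying the two fluorines. On the other side you have an alkyne, `C[C:3]#[C:9]C1OCCO1`, with a methyl group on C3 and the varied group on C9.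

What do all eight share? Two bonds form, C5-C9 and C7-C3, and nothing is drawn as breaking. C5-C7 drops to a single bond, and C3-C9 is drawn triple on the left and double on the right. Now look at the product, `CC1=C(C2OCCO2)C(F)(F)C1=O`: the new ring has four atoms.

Where does the difference sit? Right on a reacting atom: the varied group hangs on C9, the atom that takes the new bond to C5. How do the groups sort as drawn? Seven attach to C9 through a carbon atom, and bromo attaches through bromine itself. Among the seven, ethyl, cyclopentyl and isopropyl attach through a carbon that carries only carbon and hydrogen. Difluoromethyl and trifluoromethyl attach through a carbon that carries fluorine, 1,3-dioxolan-2-yl through a carbon that carries two oxygens, and cyano through a carbon triple-bonded to nitrogen. Keep those groupings in mind as you go on.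

Now you want numbers. How high is the climb in each member? For everything below, unless something else is named, an energy here is an electronic energy at ωB97M-V/def2-TZVP on geometries from B3LYP-D3(BJ)/def2-SVP in the gas phase and a barrier is counted from the complex of the two partners. In rising order of the barrier in electronic energy above the complex of the two partners at ωB97M-V/def2-TZVP//B3LYP-D3(BJ)/def2-SVP in the gas phase: the isopropyl member, 5.6 kcal/mol, and the cyclopentyl member, 5.9 kcal/mol, and the ethyl member, 6.5 kcal/mol, about the same; the 1,3-dioxolan-2-yl member, 8.9 kcal/mol; the bromo member, 11.5 kcal/mol; the difluoromethyl member, 13.5 kcal/mol; the trifluoromethyl member, 14.9 kcal/mol, and the cyano member, 15.5 kcal/mol, about the same. Across the eight groups you are looking at a range of 9.9 kcal/mol between the lowest and the highest value of the barrier in electronic energy above the complex of the two partners at ωB97M-V/def2-TZVP//B3LYP-D3(BJ)/def2-SVP in the gas phase in the series.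

What else changes from member to member along with that climb? Take one quantity at a time, and begin at the saddle point itself. Where does it stand on the path? Bond orders are Wiberg bond orders in the IAO basis, at B3LYP-D3(BJ)/def2-SVP. The transition state is early in all eight members.

Which of the two new bonds has come further, and how far have they come? Start with the member you saw drawn: C5-C9 at the transition state of the 1,3-dioxolan-2-yl member, 2.66 Å, is longer than C7-C3, 1.94 Å. C7-C3 is further along than C5-C9 at the transition state of the 1,3-dioxolan-2-yl member. The two forming bonds have made 21% of their change in bond order on average at the transition state of the 1,3-dioxolan-2-yl member. Now move to the cyano group: C5-C9 at the transition state of the cyano member, 2.82 Å, is longer than C7-C3, 1.98 Å. At the transition state of the cyano member, C7-C3 is further along than C5-C9. The two forming bonds have made 21% of their change in bond order on average at the transition state of the cyano member. Then take a group attached through a carbon that carries only carbon and hydrogen: C5-C9 at the transition state of the isopropyl member, 2.75 Å, is longer than C7-C3, 1.93 Å. At the transition state of the isopropyl member, C5-C9 is less advanced than C7-C3. The two forming bonds have made 20% of their change in bond order on average at the transition state of the isopropyl member.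

Now turn to the C5-C9 distance in all eight members. In rising order of the length of C5-C9 at the transition state: the 1,3-dioxolan-2-yl member, 2.66 Å, and the difluoromethyl member, 2.68 Å, and the trifluoromethyl member, 2.68 Å, about the same; the cyclopentyl member, 2.73 Å, and the ethyl member, 2.73 Å, and the isopropyl member, 2.75 Å, about the same; the bromo member, 2.81 Å, and the cyano member, 2.82 Å, about the same. Does that distance go along with the barrier? Among the eight members, in eleven of the twenty pairs that differ in both, the lower barrier in electronic energy above the complex of the two partners at ωB97M-V/def2-TZVP//B3LYP-D3(BJ)/def2-SVP in the gas phase goes with the longer C5-C9 distance at the transition state, in the other nine with the shorter: the two do not go one way together; in four further pairs the barrier differs though that distance does not.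

Next come the reaction energies, from one end of the path to the other. The member you saw drawn comes to a reaction energy for the 1,3-dioxolan-2-yl member of -69.9 kcal/mol in electronic energy between the minima at the two ends of the path at ωB97M-V/def2-TZVP//B3LYP-D3(BJ)/def2-SVP in the gas phase. Beside it stands a reaction energy for the trifluoromethyl member of -69.9 kcal/mol in electronic energy between the minima at the two ends of the path at ωB97M-V/def2-TZVP//B3LYP-D3(BJ)/def2-SVP in the gas phase. With bromine sitting directly on C9, the calculation has a reaction energy for the bromo member of -76.1 kcal/mol in electronic energy between the minima at the two ends of the path at ωB97M-V/def2-TZVP//B3LYP-D3(BJ)/def2-SVP in the gas phase. The other group with fluorine on its attached carbon comes to a reaction energy for the difluoromethyl member of -69.7 kcal/mol in electronic energy between the minima at the two ends of the path at ωB97M-V/def2-TZVP//B3LYP-D3(BJ)/def2-SVP in the gas phase. For the three groups attached through a carbon that carries only carbon and hydrogen, you have a reaction energy for the ethyl member of -71.5 kcal/mol in electronic energy between the minima at the two ends of the path at ωB97M-V/def2-TZVP//B3LYP-D3(BJ)/def2-SVP in the gas phase, a reaction energy for the cyclopentyl member of -70.5 kcal/mol in electronic energy between the minima at the two ends of the path at ωB97M-V/def2-TZVP//B3LYP-D3(BJ)/def2-SVP in the gas phase and a reaction energy for the isopropyl member of -71.6 kcal/mol in electronic energy between the minima at the two ends of the path at ωB97M-V/def2-TZVP//B3LYP-D3(BJ)/def2-SVP in the gas phase. Then there is a reaction energy for the cyano member of -66.9 kcal/mol in electronic energy between the minima at the two ends of the path at ωB97M-V/def2-TZVP//B3LYP-D3(BJ)/def2-SVP in the gas phase. Does the reaction energy go along with the barrier here? Among the eight members, in fourteen of the eighteen pairs that differ in both, the lower barrier in electronic energy above the complex of the two partners at ωB97M-V/def2-TZVP//B3LYP-D3(BJ)/def2-SVP in the gas phase goes with the lower reaction energy between the minima at the two ends of the path, in the other four with the higher; in six further pairs the barrier differs though the reaction energy does not.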